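The drawing comes first: `C[C:4]1(C)[CH:5]=[CH:7][C:2](c2ccc(C#N)cc2)=[CH:1][S:6]1>>C[C:4](C)=[CH:5]/[CH:7]=[C:2](/c1ccc(C#N)cc1)[CH:1]=[S:6]`. On the left, S6 sits in a six-membered ring between C1 and C4. C4 is a saturated carbon carrying two methyl groups. C1 carries one hydrogen, and its neighbour C2 carries a benzene ring with a cyano group at the position opposite the ring junction.

The step drawn here, read from left to right, is a six-electron ring opening of a 2H-thiopyran, in which the bond from sulfur to the saturated ring carbon breaks, to an open-chain thiocarbonyl compound with a cis middle double bond.

Reading the two sides against each other, the S6-C4 bond breaks. S6-C1 rises to a double bond, and so do C4-C5 and C7-C2. C5-C7 and C2-C1 each drop to a single bond.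

From the structures one would expect the open chain to lie above the closed ring. The forecaster reasoned that a thioaldehyde was a poor trade for the single bonds it replaced. The forecaster expected the chain to give up the delocalization of the closed ring. The forecaster thought the two methyl groups on C4 would cut into that penalty. The forecaster reasoned that the barrier would be this penalty added to an intrinsic pericyclic barrier.

Now for figures, and one convention covers them: energies are given in electronic energy at ωB97M-V/def2-TZVP//B3LYP-D3(BJ)/def2-SVP in the gas phase, unless something else is named, and a barrier is counted from the reactant at its lowest located minimum. For the climb itself the calculation gives a barrier in electronic energy above the reactant at its lowest located minimum at ωB97M-V/def2-TZVP//B3LYP-D3(BJ)/def2-SVP in the gas phase that comes to 31.8 kcal/mol. The blind forecast of 27.0 kcal/mol for the barrier in electronic energy above the reactant at its lowest located minimum at ωB97M-V/def2-TZVP//B3LYP-D3(BJ)/def2-SVP in the gas phase was 4.8 kcal/mol too low.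

That bare electronic figure is the first of several ways to quote one saddle point. Next in line comes a barrier in electronic energy with zero-point energy above the reactant at its lowest located minimum at ωB97M-V/def2-TZVP//B3LYP-D3(BJ)/def2-SVP in the gas phase that comes to 30.3 kcal/mol. The heat content of the two points brings a barrier in enthalpy above the reactant at its lowest located minimum at ωB97M-V/def2-TZVP//B3LYP-D3(BJ)/def2-SVP in the gas phase that comes to 30.4 kcal/mol.

The free energy of activation is the free-energy gap between the reactant and the saddle point, the quantity that fixes how fast a step goes at a given temperature. On that footing the step needs a barrier in free energy (harmonic, 1 atm) above the reactant at its lowest located minimum at ωB97M-V/def2-TZVP//B3LYP-D3(BJ)/def2-SVP in the gas phase that comes to 30.1 kcal/mol. Going from electronic energy to free energy (harmonic, 1 atm) at B3LYP-D3(BJ)/def2-SVP in the gas phase lowers the barrier, counted from the reactant at its lowest located minimum, by 1.7 kcal/mol. A different handling of the low modes brings a barrier in free energy (low modes after Grimme, 1 atm) above the reactant at its lowest located minimum at ωB97M-V/def2-TZVP//B3LYP-D3(BJ)/def2-SVP in the gas phase that comes to 30.0 kcal/mol. Moving the standard state gives a barrier in free energy (harmonic, 1 M) above the reactant at its lowest located minimum at ωB97M-V/def2-TZVP//B3LYP-D3(BJ)/def2-SVP in the gas phase that comes to 30.1 kcal/mol. The same move with that low-mode handling gives a barrier in free energy (low modes after Grimme, 1 M) above the reactant at its lowest located minimum at ωB97M-V/def2-TZVP//B3LYP-D3(BJ)/def2-SVP in the gas phase that comes to 30.0 kcal/mol.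

From where is the climb counted? The minimum at the reactant end of the path is a starting point of its own, and from there the calculation has a barrier in electronic energy above the minimum at the reactant end of the path at ωB97M-V/def2-TZVP//B3LYP-D3(BJ)/def2-SVP in the gas phase that comes to 31.8 kcal/mol.

That leaves the place where the step leads. The path has a reaction energy of 25.8 kcal/mol in electronic energy between the minima at the two ends of the path at ωB97M-V/def2-TZVP//B3LYP-D3(BJ)/def2-SVP in the gas phase. The path also shows a reaction energy of 20.2 kcal/mol in electronic energy between the minima at the two ends of the path at B3LYP-D3(BJ)/def2-SVP in the gas phase. The step has a reaction energy of 19.5 kcal/mol in electronic energy between the separate, relaxed molecules of the two sides at ωB97M-V/def2-TZVP//B3LYP-D3(BJ)/def2-SVP in the gas phase. The blind forecast of 12.0 kcal/mol for the reaction energy in electronic energy between the separate, relaxed molecules of the two sides at ωB97M-V/def2-TZVP//B3LYP-D3(BJ)/def2-SVP in the gas phase was 7.5 kcal/mol too low.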